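Student: How do I follow this step from the drawn structures along its path, with every atom named?

Tutor: Begin with the groups on the atoms that react. In the nitrile oxide `Cl[C:1]#[N+:2][O-:9]` a chlorine atom sits on C1, and C1 is triple-bonded to N2. N2 bears a positive formal charge and carries O9, which bears a negative formal charge. In the nitrile `CN(C)[C:5]#[N:4]` a dimethylamino group sits on C5, and C5 is triple-bonded to N4. The whole reaction, with these labels on its atoms, is `Cl[C:1]#[N+:2][O-:9].CN(C)[C:5]#[N:4]>>CN(C)[c:5]1[o:9][n:2][c:1](Cl)[n:4]1`.

As drawn, from left to right, this step is a 1,3-dipolar cycloaddition of a nitrile oxide to a nitrile.

Now read the right-hand side. The ring of the product has five atoms, and going round it you meet C5, O9, N2, C1 and N4. The chlorine atom is still on C1 and the dimethylamino group is still on C5. Two bonds must form to close that ring: C1-N4 joins a carbon of the nitrile oxide to the nitrogen of the nitrile, and O9-C5 joins the oxygen of the nitrile oxide to a carbon of the nitrile. Two matters remain open: the place of the transition state and the sequence of the two new bonds.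

We need two conventions for the numbers. The level is B3LYP-D3(BJ)/def2-SVP in the gas phase and the energies are given in electronic energy, unless something else is named; a barrier is counted from the complex of the two partners. Bond orders are Wiberg bond orders in the IAO basis.

Keep your eye on C1-N4 and O9-C5. At 3% of the stretch of the path in which the bonds change the electronic energy at B3LYP-D3(BJ)/def2-SVP in the gas phase is 9.9 kcal/mol above the complex of the two partners, with C1-N4 at 2.27 Å (bond order 0.10), O9-C5 at 2.72 Å (0.04).

Where does the transition state lie? The transition state lies at 22% of the stretch of the path in which the bonds change. The climb to that point comes out as a barrier of 14.2 kcal/mol in electronic energy above the complex of the two partners at B3LYP-D3(BJ)/def2-SVP in the gas phase. Beside it stands a barrier of 15.9 kcal/mol in electronic energy above the complex of the two partners at ωB97M-V/def2-TZVP//B3LYP-D3(BJ)/def2-SVP in the gas phase.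

How far have the bond changes come at the transition state? Judged by how far the bond changes have come at the transition state, 19% on average (under 40% early, over 60% late), the transition state is early; the per cent of the stretch says where it lies on the way, which is another measure.

Do C1-N4 and O9-C5 change together, or one after the other? Along the path C1-N4 changes before O9-C5. C1-N4 is half changed at 36% of the stretch of the path in which the bonds change, and O9-C5 is half changed at 71% of that stretch. Along the path the bonds change in one stage.

Turn back to C1-N4 and O9-C5 once more. At 76% of the stretch of the path in which the bonds change the electronic energy at B3LYP-D3(BJ)/def2-SVP in the gas phase is 24.5 kcal/mol below the complex of the two partners, with C1-N4 at 1.40 Å (bond order 1.12), O9-C5 at 1.85 Å (0.63).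

At 76% of that stretch the path is not yet at its end: the energy there lies 40.7 kcal/mol above the minimum at the product end of the path. The calculation gives a reaction energy of -65.2 kcal/mol in electronic energy between the minima at the two ends of the path at B3LYP-D3(BJ)/def2-SVP in the gas phase.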